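`CO/[CH:5]=[CH:4]\[CH:6]=[CH2:8].C[C:2]#[C:3]C#N>>CO[C@H:5]1[CH:4]=[CH:6][CH2:8][C:2](C)=[C:3]1C#N`

`Cl/[CH:5]=[CH:4]\[CH:6]=[CH2:8].C[C:2]#[C:3]C#N>>C[C:2]1=[C:3](C#N)[C@H:5](Cl)[CH:4]=[CH:6][CH2:8]1`

Read from left to right, both reactions drawn here are of one class: each is a Diels-Alder reaction with an alkyne as the dienophile.

The single change between the two structures is the group on C5: the methoxy member carries a methoxy group there, and the chloro member carries a chlorine atom. The rest of both drawings is identical. Each diene is a chain of four carbons, with double bonds at C4-C5 and C8-C6 joined through the single bond C6-C4, and C8 is its unsubstituted methylene end. The partner in both reactions is one alkyne, with a methyl group on C2 and a cyano group on C3. In both reactions two bonds form, C8-C2 and C5-C3, and as drawn no bond breaks. C4-C5 and C8-C6 each drop to a single bond, C6-C4 rises to a double bond, and C2-C3, drawn triple, drops to a double bond. The changed group sits directly on a reacting atom. C5 is the diene end that takes the new bond to C3. Each product is a six-membered carbon ring with double bonds at C6-C4 and C2-C3. In that ring, C8 is a methylene carbon, and C5 carries one hydrogen and the methoxy group or the chlorine atom, right beside the cyano-bearing C3.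

The geometries come from B3LYP-D3(BJ)/def2-SVP for both levels; a gap is called only where it is larger than 1.0 kcal/mol; both members' barriers are counted from the separated molecules; the numbers compared are electronic energies in the gas phase.

The methoxy member's barrier stands at 16.6 kcal/mol and the chloro member's at 23.1 kcal/mol at B3LYP-D3(BJ)/def2-SVP: the methoxy member has the lower barrier, by 6.5 kcal/mol.

At ωB97M-V/def2-TZVP, the methoxy member has a barrier of 22.9 kcal/mol and the chloro member one of 29.2 kcal/mol; the methoxy member's is the lower by 6.3 kcal/mol.

The methoxy member's barrier moves by +6.3 kcal/mol from B3LYP-D3(BJ)/def2-SVP to ωB97M-V/def2-TZVP, the chloro member's by +6.1 kcal/mol; taken as the chloro member's barrier less the methoxy member's, the gap is +6.5 kcal/mol at B3LYP-D3(BJ)/def2-SVP and +6.3 kcal/mol at ωB97M-V/def2-TZVP, a move of 0.2 kcal/mol.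

Among 215 counted pairs that 239 reactions of the class form, by size, the median move is 5.9 kcal/mol for a barrier and 0.5 kcal/mol for a gap, and eight gaps of ten move by 1.0 kcal/mol or less; of the 138 pairs with a called gap at B3LYP-D3(BJ)/def2-SVP the order is the same at ωB97M-V/def2-TZVP for 113, the other way round for 1 and too close to call for 24; the class's count takes in this pair too.

With a further pair of the class in view, take the gap at B3LYP-D3(BJ)/def2-SVP as the estimate of the gap at ωB97M-V/def2-TZVP, usually to within 1.0 kcal/mol; a barrier by itself moves by 5.9 kcal/mol in the median, at least twice as far as a gap (0.5 kcal/mol); the 1.0 kcal/mol comes from the spread of the gaps' moves and says nothing of the error of either level.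

For this pair the gap's move is 0.2 kcal/mol: within the 1.0 kcal/mol that covers eight cases of ten; the order of the two holds, with the methoxy member the lower at B3LYP-D3(BJ)/def2-SVP as at ωB97M-V/def2-TZVP.

How often such an estimate holds was counted on some computed cases of the class; for further cases it may hold less often.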